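Let us start with what is drawn. The amino member is `C/[C:1]([CH:5]=[N+:9]=[N-:8])=[CH:7]\N` and the hydroxy member is `C/[C:1]([CH:5]=[N+:9]=[N-:8])=[CH:7]\O`. In both, a diazo unit sits on C5, a methyl group sits on C1, and the group that varies stands on C7. C7 is the carbon that takes the new bond: N8 swings round, C7-N8 forms, and a five-membered ring closes, written out for the amino case as `C/[C:1]([CH:5]=[N+:9]=[N-:8])=[CH:7]\N>>C[C:1]1=[CH:5][N:9]=[N:8][CH:7]1N`. The change therefore sits directly on a reacting atom.

What would one expect from the structures alone? The forecaster reasoned that the lone pair of the group on C7 is conjugated with the neighbouring double bond and through it with the diazo unit. It reasoned that the amino group is the stronger lone-pair donor and should stabilise its open chain more. The forecaster argued that this conjugation would be switched off as C7 turns tetrahedral, so the stronger donor would give up more on the way to the transition state. The hydroxy member was therefore expected to have the lower barrier, by a small margin.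

Before any energy goes on the board, our convention: what follows is electronic energy at ωB97M-V/def2-TZVP on geometries from B3LYP-D3(BJ)/def2-SVP in the gas phase wherever nothing else is named, with each barrier counted from the minimum at the reactant end of the path. Now the order of the two barriers. The blind forecast that the hydroxy member would have the lower barrier does not hold: the barrier in electronic energy above the minimum at the reactant end of the path at ωB97M-V/def2-TZVP//B3LYP-D3(BJ)/def2-SVP in the gas phase for the amino member, 21.8 kcal/mol, is lower than that for the hydroxy member, 23.6 kcal/mol. As for its size, the blind forecast of 2.0 kcal/mol for the gap by which the hydroxy member would lie below the other, both barriers taken in electronic energy above the minimum at the reactant end of the path at ωB97M-V/def2-TZVP//B3LYP-D3(BJ)/def2-SVP in the gas phase, came out 3.8 kcal/mol too large. Written from one member to the other, the barrier in electronic energy above the minimum at the reactant end of the path at ωB97M-V/def2-TZVP//B3LYP-D3(BJ)/def2-SVP in the gas phase of the hydroxy member lies 1.8 kcal/mol above that of the amino member.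

Next we look at the two transition states, and for that bond orders are Wiberg bond orders in the IAO basis and charges are IAO charges, at B3LYP-D3(BJ)/def2-SVP. The bond to ask about is C7-N8, which ends on the carbon that carries the group. The calculation finds that the share of its change in bond order that C7-N8 has made at the transition state of the amino member, 35%, and that at the transition state of the hydroxy member, 36%, are about the same. On the position along the path, the transition state is early in both members. Then the charge on the substituted carbon itself: the charge on C7 at the transition state of the hydroxy member, 0.01 e, is more positive than that at the transition state of the amino member, -0.07 e. Its partner shows a charge of -0.18 e on N8 at the transition state of the amino member, and beside it we write a charge of -0.16 e on N8 at the transition state of the hydroxy member. Where does each step end? At the ring, the reaction energy in electronic energy between the minima at the two ends of the path at ωB97M-V/def2-TZVP//B3LYP-D3(BJ)/def2-SVP in the gas phase for the hydroxy member, -12.6 kcal/mol, is higher than that for the amino member, -14.1 kcal/mol. Finally we write down the geometry's own level, where the amino member has a 20.8 kcal/mol barrier in electronic energy above the minimum at the reactant end of the path at B3LYP-D3(BJ)/def2-SVP in the gas phase for the amino member. The hydroxy member comes to a 22.9 kcal/mol barrier in electronic energy above the minimum at the reactant end of the path at B3LYP-D3(BJ)/def2-SVP in the gas phase for the hydroxy member.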